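`C[C:4](=[O:6])[C:1](N)=[C:2](C)C`

Two sets of bonds are at stake in one reactant, `C[C:2](C)=[C:1](N)[C:4](=O)[CH3:8]`. In channel 2 the methyl carbon C8 leaves the carbonyl carbon and is taken up by the alkene carbon: C8-C4 breaks and C8-C2 forms. In channel 1 the carbonyl oxygen O6 bonds to that same alkene carbon: C2-O6 forms, and nothing is marked as breaking.

What do the products look like? Channel 2 is written `C[C:2](C)=[C:1](N)[C:4](=O)[CH3:8]>>C[C:2](C)([C:1](N)=[C:4]=O)[CH3:8]`. Its product `C[C:2](C)([CH3:8])[C:1](N)=[C:4]=O` has a tert-butyl group at C2, and C1-C4 rises to a double bond while C1-C2 drops to a single bond. Channel 1 is written `C[C:4](=[O:6])[C:1](N)=[C:2](C)C>>C[C:4]1=[C:1](N)[C:2](C)(C)[O:6]1`. Its product `C[C:4]1=[C:1](N)[C:2](C)(C)[O:6]1` is a ring of four atoms made of C4, C1, C2 and O6. There too C1-C2 drops to a single bond and C1-C4 rises to a double bond, and C4-O6 drops to a single bond.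

What do the two channels share? In both, C2 is the atom that receives a new bond, and in both the reacting atoms form a ring of four atoms at the transition state. What differs is the atom that comes to C2: a carbon with its three hydrogens in channel 2, the carbonyl oxygen in channel 1.

How is the migrating methyl group held at the saddle point of channel 2? The optimised structure shows 2.21 Å for C8-C2 and 2.04 Å for C8-C4 at the transition state of channel 2. Set side by side, C8-C2 at the transition state of channel 2, 2.21 Å, is longer than C8-C4, 2.04 Å.

How is charge spread over these three carbons? For what the word means here, bond orders are Wiberg bond orders in the IAO basis and charges are IAO charges, at B3LYP-D3(BJ)/def2-SVP on the data set's geometries. The methyl carbon carries a charge of -0.52 e on C8 at the transition state of channel 2, and its two neighbours carry a charge of 0.32 e on C4 and a charge of 0.15 e on C2.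

What does the saddle point of channel 1 look like? The one new bond appears with a C2-O6 distance of 2.06 Å at the transition state of channel 1. Its two atoms bear a charge of 0.25 e on C2 and a charge of -0.49 e on O6.

Where does each saddle point stand between its two sides? By the calculation's own classification, the transition state is central in both channels.

How high are the barriers? A word on the convention comes before any energy: what follows is electronic energy at B3LYP-D3/TZVP in the gas phase wherever nothing else is named, with each barrier counted from the reactant as the data set optimised it on its own. The energies are the RGD1 data set's own, at B3LYP-D3/TZVP; the set assigned each saddle point to its reaction with a trained classifier and reports no path followed from any of them at a DFT level; bond orders and charges are ours, at B3LYP-D3(BJ)/def2-SVP on the data set's geometries.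

With that in place, the two barriers can be set against each other: going from channel 1 to channel 2 raises the barrier in electronic energy at B3LYP-D3/TZVP in the gas phase (above the reactant as the data set optimised it on its own) by 31.0 kcal/mol, from 49.1 kcal/mol to 80.1 kcal/mol.

What can be said of the outcome? No winner is named among these channels: the data set holds further channels from this reactant that are not told here.

How do the two products stand in energy against the reactant? The ketene side of channel 2 and the four-membered ring of channel 1 are both single molecules, and the calculation compares them directly: the reaction energy in electronic energy at B3LYP-D3/TZVP in the gas phase (between the molecules of the two sides, each as the data set optimised it on its own) on channel 2, 14.0 kcal/mol, is lower than that on channel 1, 26.7 kcal/mol.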